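Student: I have this reaction, `C/[N+:4]([CH2-:7])=[CH:2]/C.COC(=O)C[C:5]#[CH:3]>>COC(=O)C[C:5]1=[CH:3][C@@H:2](C)[N:4](C)[CH2:7]1`. How high is its barrier, and what does the transition state look like?

Tutor: The forecaster thought that the molecule bearing the charges would be high-lying and electron-rich. As drawn, from left to right, this step is a 1,3-dipolar cycloaddition of an azomethine ylide to an alkyne. Partner A is `[CH2-:7]/[N+:4](C)=[CH:2]\C`, which bears C2, N4 and C7, and partner B is `[CH:3]#[C:5]CC(=O)OC`, which bears C3 and C5.

Read the drawing with me. In partner A, N4 stands between C2 and C7 and carries a methyl group. C2 carries a second methyl group, and C7 is a methylene end. In partner B, C3 is the terminal alkyne carbon, and C5 carries a methylene that leads on to the ester group. The new bonds are C2-C3 and C7-C5. The product holds a five-membered ring, and C3 and C5 stay joined there by a double bond, while the C2-N4 double bond becomes single.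

Now follow the forecaster from there. It reasoned that partner B would be an ordinary alkyne because the ester group would act only by weak induction across the methylene. The forecaster judged partner A reactive enough for a low barrier all the same. The ring closure should release a great deal of energy, and the forecaster concluded that the transition state should be early with both forming bonds still long. The forecaster reasoned that C7 would carry more of the nucleophilic charge and would want to bond first. C5 should be the less electrophilic end of the alkyne, though. C2 should be slightly less nucleophilic, while C3 should have the larger acceptor coefficient. These effects should roughly cancel, and the forecaster expected C7-C5 to come out marginally the shorter of the two forming bonds.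

Let us go to the calculation and take your first question first. Unless something else is named, barriers are counted from the separated molecules and given in electronic energy, in the gas phase, at ωB97M-V/def2-TZVP//B3LYP-D3(BJ)/def2-SVP. Starting from the bound pair, the calculation gives a barrier of 6.5 kcal/mol above the complex of the two partners, in electronic energy at ωB97M-V/def2-TZVP//B3LYP-D3(BJ)/def2-SVP in the gas phase. Counted from the separated molecules, the same saddle point carries a barrier of -0.1 kcal/mol above the separated molecules, in electronic energy at ωB97M-V/def2-TZVP//B3LYP-D3(BJ)/def2-SVP in the gas phase. The blind forecast of 11.0 kcal/mol for the barrier in electronic energy above the separated molecules at ωB97M-V/def2-TZVP//B3LYP-D3(BJ)/def2-SVP in the gas phase proved 11.1 kcal/mol too high. The minus sign means that the saddle point lies below the separated molecules, which first bind to a complex 6.6 kcal/mol below them.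

What does it cost the molecules to get there? Reaching the saddle point deforms both partners, and the electronic distortion energy of partner A at B3LYP-D3(BJ)/def2-SVP in the gas phase, 6.9 kcal/mol, and that of partner B, 7.8 kcal/mol, are about the same. Against this stands an electronic interaction energy of -17.8 kcal/mol between the two distorted partners at the transition state at B3LYP-D3(BJ)/def2-SVP in the gas phase. The whole step, from one side of the arrow to the other, comes with a reaction energy of -87.2 kcal/mol between the separate, relaxed molecules of the two sides, in electronic energy at ωB97M-V/def2-TZVP//B3LYP-D3(BJ)/def2-SVP in the gas phase.

You also asked about the look of the transition state, so start with the distances between the atoms that must bond. One new bond joins the methyl-bearing carbon of partner A to the terminal carbon of partner B. The optimised saddle point has C2-C3 at 2.44 Å at the transition state. The forecast of 2.32 Å for C2-C3 proved 0.12 Å too short, which counts as a hit. The other new bond joins the methylene end of partner A to the inner alkyne carbon of partner B, and here the structure has C7-C5 at 2.52 Å. The forecast of 2.26 Å for C7-C5 proved 0.26 Å too short. The guess that C7-C5 would be marginally the shorter forming bond did not hold, as C2-C3 is the shorter. For comparison, the product ring has C2-C3 at 1.51 Å at the product end of the path and C7-C5 at 1.51 Å.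

Which frontier orbitals face each other, and does charge move between the molecules? A word on the measures comes in here: the bond orders are of Wiberg's kind, in the IAO basis and the charges are IAO charges, at B3LYP-D3(BJ)/def2-SVP. On the orbitals, the gap from the HOMO of partner A to the LUMO of partner B at B3LYP-D3(BJ)/def2-SVP, 4.1 eV, is smaller than the gap from the HOMO of partner B to the LUMO of partner A at B3LYP-D3(BJ)/def2-SVP, 7.5 eV. Partner A has given up 0.15 e of charge at the transition state, and partner B has taken up 0.15 e of charge at the transition state.

How far has each bond come on its way to the product? The two new bonds show a bond order of 0.23 for C2-C3 at the transition state and a bond order of 0.22 for C7-C5. The bonds already present have a bond order of 2.62 for C3-C5, a bond order of 1.34 for C2-N4 and a bond order of 1.32 for C7-N4. C2-C3 has covered 21% of the way to its product bond order, and C7-C5 has covered 20% of the way to its product bond order. The path runs in one stage, and the structure carries a synchronicity of 0.97 at the transition state. On average the two forming bonds stand at 21% of their change in bond order at the transition state. The blind forecast that the transition state would be early holds: the saddle point is early.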